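Which bonds change when this nitrile sulfide meets this alkyne, where does the transition state lie, and how high is the barrier?

Two bonds have to be made in `C1CC([C:4]#[N+:7][S-:9])C1.CC(C)(C)[C:8]#[CH:6]>>CC(C)(C)[c:8]1[s:9][n:7][c:4](C2CCC2)[cH:6]1`: C4-C6 and S9-C8. Both of the triple bonds drawn on the left, C4-N7 and C6-C8, keep their atoms joined in the structure on the right.

The step drawn here, read from left to right, is a 1,3-dipolar cycloaddition of a nitrile sulfide to an alkyne.

Let us take the two partners in turn, reading only what is drawn. In `[S-:9][N+:7]#[C:4]C1CCC1` a chain of three atoms runs C4, N7, S9. C4 is triple-bonded to N7, N7 carries the formal positive charge, and S9 carries the formal negative charge. The substituent at the carbon end of that chain is a ring of four carbons. In `[CH:6]#[C:8]C(C)(C)C` C8 carries the tert-butyl group, C6 carries a hydrogen, and a triple bond joins the two.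

Now put the partners side by side. C4 bonds to C6 and S9 bonds to C8, so a ring closes through S9, N7, C4, C6 and C8. In `CC(C)(C)[c:8]1[cH:6][c:4](C2CCC2)[n:7][s:9]1` those atoms make up the ring. The tert-butyl group stays on C8, next to S9, and the ring of four carbons stays on C4, next to N7.

Two conventions come in here, ahead of any number. The level is B3LYP-D3(BJ)/def2-SVP in the gas phase and the energies are given in electronic energy, unless something else is named; a barrier is counted from the complex of the two partners. Bond orders are Wiberg bond orders in the IAO basis.

Where on the path does the transition state lie? The transition state lies at 18% of the stretch of the path in which the bonds change. Judged by how far the bond changes have come, the transition state is early.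

How high does the energy stand at that transition state? The calculation finds a 13.3 kcal/mol barrier in electronic energy above the complex of the two partners at B3LYP-D3(BJ)/def2-SVP in the gas phase. Right beside it stands a 16.9 kcal/mol barrier in electronic energy above the complex of the two partners at ωB97M-V/def2-TZVP//B3LYP-D3(BJ)/def2-SVP in the gas phase.

How long are C4-C6 and S9-C8 in the stretch behind the transition state, and where is the energy there? 51% into the stretch of the path in which the bonds change, the electronic energy at B3LYP-D3(BJ)/def2-SVP in the gas phase stands at 10.9 kcal/mol below the complex of the two partners; C4-C6 is 1.62 Å long (bond order 0.92), S9-C8 is 2.65 Å long (0.64).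

And what do C4-C6 and S9-C8 look like toward the close of that stretch? 97% into that stretch the energy stands at -62.2 kcal/mol; C4-C6 is 1.46 Å long (bond order 1.18), S9-C8 is 1.89 Å long (1.08).

The point at 97% of that stretch is not the path's end: its energy stands 10.8 kcal/mol above the minimum at the product end of the path. The step as drawn comes with a reaction energy of -73.0 kcal/mol in electronic energy between the minima at the two ends of the path at B3LYP-D3(BJ)/def2-SVP in the gas phase.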